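A methyl group, a methylene carrying a formal negative charge and a substituted allyl chain all sit on one positively charged sulfur in the reactant of `C[S@+:2]([CH2:9][C:4](C1CCC1)=[CH2:6])[CH2-:1]>>C[S:2][CH2:1][CH2:6][C:4](C1CCC1)=[CH2:9]`. As drawn, from left to right, this step is a [2,3]-sigmatropic rearrangement of an allylic sulfonium or ammonium ylide.

The reactant is a neutral molecule with its two formal charges on neighbouring atoms: the positive charge on S2, the negative charge on C1. S2 is a stereocentre as drawn, with a methyl group, C1, C9 and its lone pair around it. C9 is a methylene that links S2 to C4, an alkene carbon. C4 bears a cyclobutyl ring and no hydrogen, and it is double-bonded to the terminal methylene C6. The reacting atoms C1, C6 and C9 each carry two hydrogens and no other substituent. The cyclobutyl ring therefore stands on the central carbon of the allyl unit, and the methyl group stands on sulfur; none of their own bonds is among those that change.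

Two sigma bonds are involved. C6-C1 forms, and C9-S2 breaks. C4-C9 rises to a double bond, and C6-C4 drops to a single bond. At the saddle point, S2, C1, C6, C4 and C9 form a ring of five atoms.

The product is a neutral thioether with no formal charges. Its new bond joins C1 to C6, so a two-carbon chain now links S2 to C4, and C9 has become the terminal methylene of the alkene.

Geometries from B3LYP-D3(BJ)/def2-SVP; on them electronic energies in the gas phase, barriers from the reactant at its lowest located minimum. At B3LYP/def2-SVP this step's barrier is 2.5 kcal/mol, at B3LYP-D3(BJ)/def2-SVP 2.0 kcal/mol: a move by -0.5 kcal/mol. In its class, 31 steps computed alike, the same change comes to -0.6 kcal/mol in the median and to between -1.5 kcal/mol and +0.1 kcal/mol in eight of ten: this step lies inside that span. A next step of this class computed alike: its barrier at B3LYP/def2-SVP plus the class's median, give or take 0.9 kcal/mol, is what to expect at B3LYP-D3(BJ)/def2-SVP: it held in eight of ten or more of these steps. This step's own sum, 1.9 kcal/mol, misses its barrier at B3LYP-D3(BJ)/def2-SVP by 0.1 kcal/mol: within the allowance; with nothing added the two barriers lie 0.5 kcal/mol apart; this step is one of the 31 steps counted.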